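What can be trusted before any energy is known? Start with the drawing: `F[C:7][F:2].CC(C)(C(F)(F)F)[C:3]#[CH:4]>>CC(C)(C(F)(F)F)[C:3]1=[CH:4][C:7]1(F)[F:2]`. C7 bears two fluorines and has no other substituent. C4 bears one hydrogen. C3 bears a quaternary carbon, which holds two methyl groups and a trifluoromethyl group. New bonds C7-C4 and C7-C3 appear in the drawing, and C4-C3 is triple on the left and double on the right. The product as drawn holds a three-membered ring. As drawn, from left to right, this step is an addition of a singlet carbene to an alkyne (a cyclopropene forms).

What should these groups do? The fluorine lone pairs should feed the empty carbon orbital and make this carbene sluggish. The forecaster reasoned that the trifluoromethyl group would drain density from the alkyne. A sluggish carbene meeting a drained alkyne should add reluctantly. The forecaster reasoned that two new sigma bonds in place of one pi bond should release much energy. It reasoned that the small ring and the lost fluorine stabilisation would give part of that back.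

Before any figure, what exactly is being quoted? Unless the sentence names something else, read every energy as electronic energy at ωB97M-V/def2-TZVP on geometries from B3LYP-D3(BJ)/def2-SVP in the gas phase and every barrier as measured from the separated molecules. How high, then, is the saddle point? The calculation finds an 11.9 kcal/mol barrier in electronic energy above the separated molecules at ωB97M-V/def2-TZVP//B3LYP-D3(BJ)/def2-SVP in the gas phase. The blind forecast of 20.0 kcal/mol for the barrier in electronic energy above the separated molecules at ωB97M-V/def2-TZVP//B3LYP-D3(BJ)/def2-SVP in the gas phase came out 8.1 kcal/mol too high.

Is that starting point the only candidate? The partners can also rest in a complex, and the calculation then reports a 14.2 kcal/mol barrier in electronic energy above the complex of the two partners at ωB97M-V/def2-TZVP//B3LYP-D3(BJ)/def2-SVP in the gas phase. The two zeros can also be compared on the geometry's own level. Counted from the complex of the two partners the barrier in electronic energy at B3LYP-D3(BJ)/def2-SVP in the gas phase is 4.7 kcal/mol higher than counted from the separated molecules. Keep basis-set superposition in mind: with a double-zeta basis, partners that sit close use each other's basis functions, so the complex and the saddle point both come out a few kcal/mol too low relative to the separated molecules.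

Is the method innocent too? Keep the geometries and change it. With the saddle point and the minima on both sides kept as optimised at B3LYP-D3(BJ)/def2-SVP, the barrier in electronic energy above the separated molecules in the gas phase comes to 2.8 kcal/mol at B3LYP-D3(BJ)/def2-SVP, 4.8 kcal/mol at B3LYP/6-31G(d), 6.8 kcal/mol at B3LYP-D3(BJ)/def2-TZVP, 8.6 kcal/mol at M06-2X/6-311+G(d,p) and 11.9 kcal/mol at ωB97M-V/def2-TZVP. What does each change amount to, step by step? In electronic energy in the gas phase, the change from B3LYP-D3(BJ)/def2-SVP to B3LYP/6-31G(d)//B3LYP-D3(BJ)/def2-SVP raises the barrier, counted from the separated molecules, by 2.0 kcal/mol. Next, in electronic energy in the gas phase, the change from B3LYP-D3(BJ)/def2-SVP to B3LYP-D3(BJ)/def2-TZVP//B3LYP-D3(BJ)/def2-SVP raises the barrier, counted from the separated molecules, by 4.0 kcal/mol. Then, in electronic energy in the gas phase, the change from B3LYP-D3(BJ)/def2-SVP to M06-2X/6-311+G(d,p)//B3LYP-D3(BJ)/def2-SVP raises the barrier, counted from the separated molecules, by 5.8 kcal/mol.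

What remains to be tested is the surroundings, with two solvents and two continuum models each. At B3LYP-D3(BJ)/def2-SVP, in electronic energy, a conductor-like polarizable continuum model of acetonitrile in place of the gas phase raises the barrier, counted from the separated molecules, by 1.6 kcal/mol. Beside it, at B3LYP-D3(BJ)/def2-SVP, in electronic energy, the SMD (solvation model based on density) continuum model of acetonitrile in place of the gas phase moves the barrier, counted from the separated molecules, by 0.6 kcal/mol: the two values count as about the same. Turning to the second solvent, at B3LYP-D3(BJ)/def2-SVP, in electronic energy, a conductor-like polarizable continuum model of toluene in place of the gas phase moves the barrier, counted from the separated molecules, by 0.9 kcal/mol: the two values count as about the same. Its other model completes the set: at B3LYP-D3(BJ)/def2-SVP, in electronic energy, the SMD (solvation model based on density) continuum model of toluene in place of the gas phase lowers the barrier, counted from the separated molecules, by 1.4 kcal/mol.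

And where does the step lead? The two sides show a reaction energy of -51.3 kcal/mol in electronic energy between the separate, relaxed molecules of the two sides at ωB97M-V/def2-TZVP//B3LYP-D3(BJ)/def2-SVP in the gas phase. The blind forecast of -41.0 kcal/mol for the reaction energy in electronic energy between the separate, relaxed molecules of the two sides at ωB97M-V/def2-TZVP//B3LYP-D3(BJ)/def2-SVP in the gas phase came out 10.3 kcal/mol too high. The path has a reaction energy of -48.9 kcal/mol in electronic energy between the minima at the two ends of the path at ωB97M-V/def2-TZVP//B3LYP-D3(BJ)/def2-SVP in the gas phase. The same path shows a reaction energy of -53.4 kcal/mol in electronic energy between the minima at the two ends of the path at B3LYP-D3(BJ)/def2-SVP in the gas phase.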